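The substrate `c1c2c(ccc1[N+]([O-])=O)[n:7]cc(n2)C[C@@H]1[C@H](OC(C)(C)O1)C(OC)OC` offers N7 as its reacting atom, a ring nitrogen bonded to two ring carbons and bearing neither hydrogen nor any other substituent. One of these carbons is a fusion carbon shared with the ring that bears the nitro group; the other carries a hydrogen and is joined to the ring carbon that holds the side chain. The same ring contains a second nitrogen, bonded to the side-chain carbon and to the other fusion carbon. The side chain is a methylene link to a five-membered ring with two oxygens, and a dimethyl-substituted carbon lies between those oxygens. That ring also bears a carbon with two methoxy groups. In the bromomethane `[CH3:2][Br:5]`, C2 carries three hydrogens and Br5. The product side shows `c1([N+]([O-])=O)cc2c([n+:7](cc(C[C@@H]3[C@H](OC(O3)(C)C)C(OC)OC)n2)[CH3:2])cc1` and `[Br-:5]`, with a formal positive charge on N7 and a formal negative charge on the bromide. N7-C2 forms and C2-Br5 breaks. In kind, the step is an SN2 attack on an alkyl halide by the ring nitrogen of a pyridine-type heteroarene.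

How long are these two bonds at the saddle point, and how far has each changed there? As points of reference, the calculation shows C2-Br5 measuring 1.94 Å at the path's reactant end and an N7-C2 distance of 1.47 Å at the path's product end. The transition state has lengths of 1.89 Å for N7-C2 and 2.50 Å for C2-Br5 at the saddle point. In what comes next, charges and Wiberg bond orders are those of GFN2-xTB. The same structure carries a bond order of 0.46 for N7-C2 in the transition state and a bond order of 0.45 for C2-Br5. Which partner gives electrons, and which receives them? The substrate has given up charge at the saddle point, and the bromomethane has taken up charge at the transition state. How high is the climb to this structure? Behind structures and energies stands OrbMol v2 (a neural network potential). As to the energy, barriers start from the two partners' complex, as gas-phase free energy (low modes after Grimme, at 298 K and 1 atm), where nothing else is named. For this step, the calculation finds a 37.1 kcal/mol barrier. The path started from one initial conformer. The potential was fitted to ωB97M-V/def2-TZVPD.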